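`C/[C:3](=[N:7]\c1ccoc1)[O:6][c:5]1ccccc1`

Today you have two bonds to deal with: C5-N7 has to be made and C5-O6 has to be broken, in this reaction: `C/[C:3](=[N:7]\c1ccoc1)[O:6][c:5]1ccccc1>>C[C:3]([N:7](c1ccoc1)[c:5]1ccccc1)=[O:6]`. As drawn, from left to right, this step is a Chapman rearrangement. What are you looking at on the left? One neutral molecule, with no partner and no formal charge on any atom. Its centre is C3, which bears three things: a methyl group, a double bond to N7 and a single bond to O6. What sits on N7? A furan ring, five ring atoms with one oxygen among them, joined through a carbon that has no direct bond to the ring oxygen. What sits on O6? A phenyl ring, six carbons, joined through C5. The double bond has a drawn geometry: the methyl group and the furan ring stand on the same side of C3-N7, and O6 stands on the opposite side. So O6 links C3 to C5, and N7 has two neighbours, C3 and the furan carbon.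

Which other bonds change? Two more, between atoms that stay joined: O6-C3 rises to a double bond, and C3-N7 drops to a single bond. Both rings stay intact as drawn, and no hydrogen changes its place, so reactant and product are isomers.

What is new on the right? N7 now bears three carbons, C3, C5 and the furan carbon, and O6 is a carbonyl oxygen bound to C3 alone, which makes the product an amide.

On geometries from B3LYP-D3(BJ)/def2-SVP throughout: electronic energies in the gas phase, with barriers from the reactant at its lowest located minimum. The barrier of this step: 41.9 kcal/mol at B3LYP-D3(BJ)/def2-SVP; 41.3 kcal/mol at B3LYP-D3(BJ)/def2-TZVP; the move, -0.6 kcal/mol. That move has a median of -0.5 kcal/mol in its class (102 steps computed alike) and runs from -1.8 kcal/mol to +0.1 kcal/mol in eight of ten: this step lies inside that span. The class's median move, -0.5 kcal/mol, is small: what counts on a next step of this class computed alike is the allowance: the barrier at B3LYP-D3(BJ)/def2-SVP with the median added came within 1.3 kcal/mol of the barrier at B3LYP-D3(BJ)/def2-TZVP in eight of ten or more of these steps. This step's own sum, 41.4 kcal/mol, misses its barrier at B3LYP-D3(BJ)/def2-TZVP by 0.1 kcal/mol: within the allowance.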